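Read as drawn, `O=[C:5]=[CH:4][CH3:8]>>O=[CH:5][CH:4]=[CH2:8]` has a methyl group, C8, sitting on C4, the carbon that also bears one hydrogen, and next to C4 stands C5, which carries the oxygen and no hydrogen. Sorted by what happens to the bonds, this step stands with steps that start from one molecule, from a public data set, recomputed alike, in which likewise a carbon-hydrogen bond forms, a carbon-hydrogen bond breaks, a carbon-carbon single bond becomes a double bond and a carbon-carbon double bond becomes a single bond. Of a structure only the changing bonds, and which of them have an atom in common, decide on membership; 8 non-hydrogen atoms is the largest member's size. The reactant is methylketene, a ketene with C4 and C5 joined by a double bond and a second double bond running from C5 to the oxygen. Its methyl carbon C8 holds three hydrogens, and H8 is the one that shifts. C8 and C5 share no bond; they stand on either side of C4, at the two ends of a chain of three carbons. H8 passes from one end of that chain to the other. The C8-H8 bond breaks and the C5-H8 bond forms. In the same step the C4-C5 bond drops to a single bond and the C8-C4 bond rises to a double bond. At the saddle point H8, C8, C4 and C5 form a ring of four atoms. The product is propenal, an aldehyde: C5 now bears the former H8 beside its oxygen, and C8 has become a methylene end. Barriers from the minimum at the reactant end of the path, in electronic energy, in the gas phase, on geometries optimised at B3LYP-D3(BJ)/def2-SVP. -0.4 kcal/mol: by so much this step's barrier moves from B3LYP/def2-SVP, 73.4 kcal/mol, to B3LYP-D3(BJ)/def2-SVP, 73.0 kcal/mol. Among the 194 steps of its class computed alike the median move is -0.1 kcal/mol; between -0.6 kcal/mol and +0.3 kcal/mol lie eight of ten: this step lies inside that span. A small median move, -0.1 kcal/mol: the allowance is what to mind; take the barrier at B3LYP/def2-SVP of a next step computed alike and add the median of its class; the barrier at B3LYP-D3(BJ)/def2-SVP should lie within 0.5 kcal/mol of that: eight of ten or more of the counted steps lay inside. Two distances for this step: 0.4 kcal/mol between its barriers at B3LYP/def2-SVP and at B3LYP-D3(BJ)/def2-SVP as they stand, 0.3 kcal/mol once the median is added (73.3 kcal/mol): the latter is within the allowance. This step belongs to the 194 steps counted.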